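`O1[CH2:7][C@@H]2[CH2:5][C@H:4]12`

Notes to self. C4 carries the ring oxygen and also sits in the three-membered ring. C7 carries the same oxygen on its other side, and H7 sits on C7. C5 is a methylene carbon between C4 and the unlabelled bridgehead carbon. The reaction as drawn: `O1[CH2:7][C@@H]2[CH2:5][C@H:4]12>>[O+]1=[CH:4]C([CH3:5])[CH-:7]1`. So the reactant is a four-membered ring of the oxygen, C7, the bridgehead carbon and C4, fused along one edge to a three-membered ring of the bridgehead carbon, C5 and C4. Comparing the two sides: C5-C4 breaks, C7-H7 breaks and C5-H7 forms. H7 therefore moves from C7 to C5, which ends up as a methyl group on the old bridgehead carbon. The four-membered ring stays, now with a positive oxygen double-bonded to C4 and a negative C7.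

From these structures the forecaster reasoned that C5-C4 would be the weakest link. It expected C4 to keep the positive end, with help from the oxygen next to it. The forecaster pictured C5 as a carbanion that would then take H7 from C7. Cleavage of C5-C4 should therefore lead clearly, with the hydrogen transfer to C5 coming afterwards. The path should then cross one barrier in two recognizable stages, bond breaking and then hydrogen migration. The forecaster judged that full charge separation would cost a great deal. The step should therefore be strongly uphill, and its transition state should be late. The forecaster guessed a barrier from that same cost.

Now the path itself. What follows is electronic energy at B3LYP-D3(BJ)/def2-SVP in the gas phase wherever nothing else is named, with each barrier counted from the minimum at the reactant end of the path. Charges are IAO charges and bond orders are Wiberg bond orders in the IAO basis. With H7 and C5-C4 in view, 1% into the stretch of the path in which the bonds change, the electronic energy at B3LYP-D3(BJ)/def2-SVP in the gas phase stands at 25.7 kcal/mol above the minimum at the reactant end of the path; C5-H7 is 2.44 Å long (bond order 0.01), C7-H7 is 1.10 Å long (0.95), C5-C4 is 1.84 Å long (0.83).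

Where does the transition state lie? The transition state lies at 76% of the stretch of the path in which the bonds change. The blind forecast that the transition state would be late does not hold: judged by how far the bond changes have come at the transition state, 56% on average (under 40% early, over 60% late), the transition state is central; the per cent of the stretch says where it lies on the way, which is another measure. Back at H7 and C5-C4, 76% into the stretch of the path in which the bonds change, the electronic energy at B3LYP-D3(BJ)/def2-SVP in the gas phase stands at 83.6 kcal/mol above the minimum at the reactant end of the path; C5-H7 is 1.44 Å long (bond order 0.47), C7-H7 is 1.43 Å long (0.47), C5-C4 is 2.22 Å long (0.33). At 76% of that stretch the path is not yet at its end: the energy there lies 45.0 kcal/mol above the minimum at the product end of the path. The calculation finds a reaction energy in electronic energy between the minima at the two ends of the path at B3LYP-D3(BJ)/def2-SVP in the gas phase that comes to 38.6 kcal/mol.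

Do C7-H7 and C5-H7 change together or in sequence? Along the path C7-H7 and C5-H7 change together. The blind forecast that C5-C4 would change before C5-H7 along the path has the numbers leaning in its favour: they put C5-C4 ahead, though not by enough on every measure for a firm call. As for the shape of the path, the forecast that the path would run in two stages does not hold: the path runs in one stage.

How high is the barrier? The computed climb comes out as an 88.3 kcal/mol barrier in electronic energy above the minimum at the reactant end of the path at ωB97M-V/def2-TZVP//B3LYP-D3(BJ)/def2-SVP in the gas phase. The path's own figure is an 83.6 kcal/mol barrier in electronic energy above the minimum at the reactant end of the path at B3LYP-D3(BJ)/def2-SVP in the gas phase. The blind forecast of 55.0 kcal/mol for the barrier in electronic energy above the minimum at the reactant end of the path at B3LYP-D3(BJ)/def2-SVP in the gas phase came out 28.6 kcal/mol too low. With the geometries unchanged, a better level, ωB97M-V/def2-TZVP, gives this step a reaction energy of +46.2 kcal/mol.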